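In `[CH:8]#[N+:4][NH-:3].COC[C:7](C)=[CH2:5]>>COC[C@:7]1(C)[NH:3][N:4]=[CH:8][CH2:5]1`, C8 carries one hydrogen, N3 carries one hydrogen and a formal negative charge, C5 is a methylene end, and C7 carries a methyl group and a methoxymethyl group. The step drawn here, read from left to right, is a 1,3-dipolar cycloaddition of a nitrile imine to an alkene. The nitrile imine `[CH:8]#[N+:4][NH-:3]` is an open chain of C8, N4 and N3, with a formal positive charge on N4 and a triple bond at C8-N4. The alkene `[CH2:5]=[C:7](C)COC` has its double bond at C5-C7, and its ether oxygen stands two bonds from C7. In the product `COC[C@@:7]1(C)[CH2:5][CH:8]=[N:4][NH:3]1`, C8-C5 and N3-C7 are new bonds, and they close a five-membered ring of C7, N3, N4, C8 and C5. C5-C7 drops to a single bond, and C8-N4 is a double bond in that ring. The product carries no formal charge, and C7, bonded to N3, C5 and its two groups, is drawn as a stereocentre. One level serves throughout, B3LYP-D3(BJ)/def2-SVP, and the energies are electronic; a barrier is counted from the separated molecules; the structures are the gas-phase ones throughout, and a solvent model is laid on them in single-point calculations. This step's barrier is 4.7 kcal/mol in the gas phase and 6.1 kcal/mol in a conductor-like polarizable continuum model of toluene, a shift of +1.4 kcal/mol with the change of medium. In the class as counted, 217 steps, the shifts centre on a median of +1.2 kcal/mol, with eight of ten inside +0.8 kcal/mol to +1.7 kcal/mol; this step belongs to those counted and lies within that span. When a further step of the class is taken up, add 1.2 kcal/mol to its barrier in the gas phase to estimate the one in the conductor-like model of toluene; the margin on that is 0.5 kcal/mol (so far does the span reach from its median); the margin takes up the spread of the shift: how near a continuum model comes to a real solvent is another matter. This step's barrier by the rule is 4.7 kcal/mol plus 1.2 kcal/mol, which is 5.9 kcal/mol, and the calculation in the conductor-like model of toluene has 6.1 kcal/mol, a distance of 0.2 kcal/mol, inside the margin; the barrier in the gas phase, left as it is, lies 1.4 kcal/mol from the value computed in the conductor-like model of toluene.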